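The methyl member: `C/[N:5]=[N+:7](\C)[N-:4]c1ccc(F)cc1.C[C:2]#[CH:3]>>C[N:5]1[N:7](C)[N:4](c2ccc(F)cc2)[C:2](C)=[CH:3]1`

The trifluoromethyl member: `C/[N:5]=[N+:7](\C)[N-:4]c1ccc(F)cc1.FC(F)(F)[C:2]#[CH:3]>>C[N:5]1[N:7](C)[N:4](c2ccc(F)cc2)[C:2](C(F)(F)F)=[CH:3]1`

Taken from left to right as drawn, the one reaction is a 1,3-dipolar cycloaddition of an azimine to an alkyne and so is the other.

One group separates the two: C2 carries a methyl group in the methyl member and a trifluoromethyl group in the trifluoromethyl member. Left-hand side, both members: the same azimine, a chain of three nitrogens, N5, N7 and N4. N5 carries a methyl group and is double-bonded to N7. N7 carries a methyl group and the formal positive charge. N4 carries a fluorophenyl group and the formal negative charge. The partner is a terminal alkyne, with the triple bond between C2 and C3 and a hydrogen on C3. Right-hand side, both members: one molecule, a five-membered ring running N5, N7, N4, C2, C3 and back to N5, with no formal charges. New bonds: N5-C3 and N4-C2, so two bonds form and they close the ring. As drawn, no bond is lost outright. N5-N7 drops to a single bond. The C2-C3 triple bond becomes a double bond, the one double bond of the ring. The changed group sits directly on C2, an atom whose bonds change: on the left on the internal alkyne carbon, on the right on the ring carbon bonded to N4.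

Two reaction energies within 1.0 kcal/mol of each other are too close to call; otherwise the more negative one is named as the lower; at neither level is a structure relaxed again: reactants and products stand as optimised at B3LYP-D3(BJ)/def2-SVP; either member's reaction energy is a difference between the separate, relaxed molecules of the two sides: right-hand side less left-hand side; what is compared throughout is the electronic reaction energy in the gas phase.

The methyl member's reaction energy at B3LYP-D3(BJ)/def2-SVP amounts to -64.0 kcal/mol, the trifluoromethyl member's to -71.0 kcal/mol; the trifluoromethyl member's reaction energy is the lower of the two, by 7.0 kcal/mol.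

The reaction energies at ωB97M-V/def2-TZVP are -64.0 kcal/mol (the methyl member) and -69.9 kcal/mol (the trifluoromethyl member): a difference of 5.9 kcal/mol, and the trifluoromethyl member lies lower.

The trifluoromethyl member's reaction energy less the methyl member's equals the energy of an exchange on paper, in which the trifluoromethyl member's reaction runs forwards and the methyl member's backwards.

Between B3LYP-D3(BJ)/def2-SVP and ωB97M-V/def2-TZVP the shifts in reaction energy are 0.0 kcal/mol for the methyl member, +1.1 kcal/mol for the trifluoromethyl member; with its sign, the difference is -7.0 kcal/mol before and -5.9 kcal/mol after the change, 1.1 kcal/mol apart.

The count for this class covers 570 pairs built from 377 reactions: this change of level shifts a reaction energy by 1.6 kcal/mol and the difference within a pair by 1.1 kcal/mol, median sizes; in eight pairs out of ten the difference changes by at most 2.0 kcal/mol; of 447 pairs with a lower member at B3LYP-D3(BJ)/def2-SVP, that member is still the lower at ωB97M-V/def2-TZVP in 417, the other one in 1, and the call is too close in 29; this pair was itself counted.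

On a further pair from this class, no correction is applied: the difference at B3LYP-D3(BJ)/def2-SVP is taken over at ωB97M-V/def2-TZVP, and eight times out of ten that misses by 2.0 kcal/mol or less; the ranking is kept in 417 of 447 ranked pairs; the 1.1 kcal/mol of a difference compares with 1.6 kcal/mol for a reaction energy on its own: larger, though not double; whether either level is right in itself, these counts do not say.

Carried over unchanged, this pair's difference would be off by 1.1 kcal/mol, within the 2.0 kcal/mol allowed; the trifluoromethyl member stays the lower member, at B3LYP-D3(BJ)/def2-SVP and at ωB97M-V/def2-TZVP.

How often such an estimate holds was counted on some computed cases of the class; for further cases it may hold less often.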